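Question: for the cycloaddition `FC(F)(F)[C:2]([CH:3]=[CH2:4])=[CH2:9].O=C1OC[CH:1]=[CH:5]1>>O=C1OC[C@@H:1]2[CH2:4][CH:3]=[C:2](C(F)(F)F)[CH2:9][C@H:5]12`, state what "the barrier" is, and show how the figure depends on the starting point of the count, on the level of theory and on the medium.

Answer. Begin with the drawn structures. In `[CH2:4]=[CH:3][C:2](=[CH2:9])C(F)(F)F` the trifluoromethyl group sits on C2, an inner carbon of the four-carbon chain C4, C3, C2, C9; the two ends, C4 and C9, are methylene groups. The second molecule, `O=C1[CH:5]=[CH:1]CO1`, is a lactone. C1 and C5 are ring members of it: C5 is bonded to the carbonyl carbon, and C1 to the methylene group next to the ring oxygen. Two bonds form, C4-C1 and C9-C5. C4-C3, C2-C9 and C1-C5 each drop to a single bond, and C3-C2 rises to a double bond. At the transition state the reacting atoms form a ring of six atoms, and its shape is endo. The product is `O=C1OC[C@@H]2CC=C(C(F)(F)F)C[C@H]12`, in which the trifluoromethyl group stands on the new double bond.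

How high is the saddle point, and from where is the height counted? A convention is needed before any figure: barriers are counted from the separated molecules; unless something else is named they are given in electronic energy, in the gas phase, at ωB97M-V/def2-TZVP//B3LYP-D3(BJ)/def2-SVP. Under that convention the calculation gives a barrier in electronic energy above the separated molecules at ωB97M-V/def2-TZVP//B3LYP-D3(BJ)/def2-SVP in the gas phase that comes to 19.6 kcal/mol.

What does the count become when the two partners start as a complex? For the same saddle point one then obtains a barrier in electronic energy above the complex of the two partners at ωB97M-V/def2-TZVP//B3LYP-D3(BJ)/def2-SVP in the gas phase that comes to 23.8 kcal/mol. How far apart do the two zeros lie? As for that distance, counted from the complex of the two partners the barrier in electronic energy at B3LYP-D3(BJ)/def2-SVP in the gas phase is 6.0 kcal/mol higher than counted from the separated molecules. One caution: in a basis of this size each partner borrows the other's basis functions once the two are close, which lowers the complex and the transition state by a few kcal/mol against the separated molecules (basis-set superposition).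

What do other levels make of the same geometries? Side by side, on the geometries optimised at B3LYP-D3(BJ)/def2-SVP, the saddle point's and those of the minima on both sides, the barrier in electronic energy above the separated molecules in the gas phase comes to 12.4 kcal/mol at B3LYP-D3(BJ)/def2-SVP, 17.4 kcal/mol at M06-2X/6-311+G(d,p), 10.9 kcal/mol at PBE0-D3(BJ)/def2-SVP, 20.7 kcal/mol at ωB97X-D/def2-TZVP and 19.6 kcal/mol at ωB97M-V/def2-TZVP. How does each of them shift the figure? To begin, in electronic energy in the gas phase, the change from B3LYP-D3(BJ)/def2-SVP to PBE0-D3(BJ)/def2-SVP//B3LYP-D3(BJ)/def2-SVP lowers the barrier, counted from the separated molecules, by 1.5 kcal/mol. Next, in electronic energy in the gas phase, the change from B3LYP-D3(BJ)/def2-SVP to M06-2X/6-311+G(d,p)//B3LYP-D3(BJ)/def2-SVP raises the barrier, counted from the separated molecules, by 5.0 kcal/mol. Then, in electronic energy in the gas phase, the change from B3LYP-D3(BJ)/def2-SVP to ωB97X-D/def2-TZVP//B3LYP-D3(BJ)/def2-SVP raises the barrier, counted from the separated molecules, by 8.3 kcal/mol.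

What does a surrounding medium do to the figure? For toluene, going from the gas phase to a conductor-like polarizable continuum model of toluene at B3LYP-D3(BJ)/def2-SVP, in electronic energy, moves the barrier, counted from the separated molecules, by 0.4 kcal/mol, which counts as about the same, and going from the gas phase to the SMD (solvation model based on density) continuum model of toluene at B3LYP-D3(BJ)/def2-SVP, in electronic energy, moves the barrier, counted from the separated molecules, by 0.0 kcal/mol, which counts as about the same. For acetonitrile, going from the gas phase to a conductor-like polarizable continuum model of acetonitrile at B3LYP-D3(BJ)/def2-SVP, in electronic energy, moves the barrier, counted from the separated molecules, by 0.9 kcal/mol, which counts as about the same. Finally, going from the gas phase to the SMD (solvation model based on density) continuum model of acetonitrile at B3LYP-D3(BJ)/def2-SVP, in electronic energy, lowers the barrier, counted from the separated molecules, by 1.3 kcal/mol.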